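Which bonds have to be made and which broken, by atom label, in `COc1ccc([C:2]#[N+:6][CH2-:9])cc1.FC(F)C[C:4]#[CH:1]>>COc1ccc([C:2]2=[N:6][CH2:9][CH:1]=[C:4]2CC(F)F)cc1`?

The step drawn here, read from left to right, is a 1,3-dipolar cycloaddition of a nitrile ylide to an alkyne.

Two bonds have to be made, C2-C4 and C9-C1, and each joins a carbon of the ylide to a carbon of the alkyne. No link between two atoms is gone on the product side. What is gone is part of two multiple bonds. C4-C1 is a triple bond in the alkyne and a double bond in the product. The carbon-nitrogen triple bond of the ylide is likewise drawn as a double bond in the product.

Now the molecules. The ylide is a chain of three atoms, C2, N6 and C9. C2 carries a benzene ring with a methoxy group in the para position. N6 bears a formal positive charge, and C9 is a methylene end with a formal negative charge. The alkyne has a bare end at C1, which carries one hydrogen. C4 carries a side chain: a methylene group joined to a carbon with two fluorines and one hydrogen.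

The product is one neutral molecule with no formal charges. It contains a five-membered ring of one nitrogen and four carbons. Its ring runs C2, N6, C9, C1, C4 and closes through the new bond C2-C4. The benzene ring at C2 and the side chain at C4 stand on neighbouring ring atoms.

A reaction energy is the difference between the separate, relaxed molecules of the two sides; the energies are electronic, in the gas phase; the two levels differ in how the energy is computed, not in the structures: the geometries are those of B3LYP-D3(BJ)/def2-SVP.

This step's reaction energy is -89.9 kcal/mol at M06-2X/def2-TZVP and -94.7 kcal/mol at ωB97M-V/def2-TZVP; that is a shift of -4.8 kcal/mol.

In this class, with 296 steps counted, shifts run from -5.7 kcal/mol to -4.2 kcal/mol in eight cases of ten, with a median of -4.8 kcal/mol; this step is among those counted and lies inside that span.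

For a further step in this class, take 4.8 kcal/mol off its reaction energy at M06-2X/def2-TZVP to estimate the one at ωB97M-V/def2-TZVP, allowing 0.9 kcal/mol (how far that span reaches from its median); that margin is on the change of level alone.

Worked on this step, -89.9 kcal/mol less 4.8 kcal/mol makes -94.7 kcal/mol: the value at ωB97M-V/def2-TZVP, to the tenth.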